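Which bonds change in `CC(=O)OCc1ccc(-[n:3]2[n:8][n:2][c:4](C)[n:1]2)cc1>>CC(=O)OCc1ccc([N-:3][N+:1]#[C:4]C)cc1.[N:8]#[N:2]`, and what barrier does the calculation give for this step?

Two bonds have to break, C4-N2 and N3-N8, and two have to gain bond order, C4-N1 and N8-N2. As drawn, from left to right, this step is a loss of dinitrogen from a 2,5-disubstituted tetrazole to a nitrile imine.

Start with the reactant. It holds a tetrazole ring of five atoms, four nitrogens and one carbon. Going round that ring from the substituted nitrogen, the atoms run N3, N8, N2, C4, N1, and N1 is bonded back to N3. C4 carries a methyl group. N3 carries a benzene ring, and at the para position of that benzene ring stands a methylene group bonded to the oxygen of an acetate ester. Every atom of the ester arm lies outside the list of bonds that change, and the same goes for the methyl group on C4.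

Now take the two breaks in turn. C4-N2 breaks, and N3-N8 breaks, so the ring is cut at two places and falls into two fragments. N8 and N2, neighbours in the ring, make up one fragment: dinitrogen, with N8-N2 now a triple bond. N3, N1 and C4 make up the other, an open chain that stays attached to the benzene ring. In that chain C4-N1 is now a triple bond, N1 bears a formal positive charge, and N3 bears a formal negative charge.

Both barriers are electronic energies in the gas phase, counted from the minimum at the reactant end of the path, on geometries from B3LYP-D3(BJ)/def2-SVP. At M06-2X/def2-TZVP this step's barrier is 45.2 kcal/mol, at ωB97M-V/def2-TZVP 46.5 kcal/mol: a move by +1.3 kcal/mol. That move has a median of +1.3 kcal/mol in its class (40 steps computed alike) and runs from +0.4 kcal/mol to +1.5 kcal/mol in eight of ten: this step lies inside that span. A next step of this class computed alike: its barrier at M06-2X/def2-TZVP plus the class's median, give or take 0.9 kcal/mol, is what to expect at ωB97M-V/def2-TZVP: it held in eight of ten or more of these steps. Held against this step: the sum, 46.5 kcal/mol, lies 0.0 kcal/mol from the barrier at ωB97M-V/def2-TZVP, 46.5 kcal/mol: inside the allowance.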